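For the step `[NH:8]=[CH2:4].[H]/N=[C:5](\NO)[C:1](C)=O>>[H]/N=[C:5](\NO)[CH2:4][NH:8][C:1](C)=O`, how far does the barrier depend on the kind of calculation, and what is to be allowed for on a next step of its class? A carbon-carbon bond forms, a carbon-nitrogen bond forms, a carbon-carbon bond breaks and a carbon-nitrogen double bond becomes a single bond: this pattern the step shares with the other members of its class, steps that start from two molecules, all from a public data set, all recomputed alike. Membership goes by the changing bonds and by which of them share an atom, not by what else the molecules bear; the largest member has 10 non-hydrogen atoms. In the imine `[CH2:4]=[NH:8]`, C4 is a methylene end, double-bonded to N8, and N8 bears one hydrogen. In the partner `[H]/N=[C:5](\NO)[C:1](C)=O`, C5 carries a double bond to a nitrogen that bears one hydrogen, and a single bond to a second nitrogen that bears one hydrogen and a hydroxyl group. The third neighbour of C5 is C1, the carbonyl carbon of an acetyl group, and C1 bears the methyl group and the carbonyl oxygen. The methylene carbon C4 meets C5, and the nitrogen N8 meets the carbonyl carbon C1. C4-C5 forms and N8-C1 forms, C1-C5 breaks, and C4-N8 drops to a single bond. At the saddle point, the reacting atoms C1, C5, C4 and N8 form a ring of four atoms. In the product `[H]/N=[C:5](/[CH2:4][NH:8][C:1](C)=O)NO`, C4 is a methylene link between C5 and N8, and N8 is an amide nitrogen bearing the acetyl group and one hydrogen. On geometries from B3LYP-D3(BJ)/def2-SVP throughout: electronic energies in the gas phase, with barriers from the separated molecules. The barrier of this step: 59.6 kcal/mol at M06-2X/def2-TZVP; 60.3 kcal/mol at ωB97M-V/def2-TZVP; the move, +0.7 kcal/mol. The 44 steps of its class computed alike show +0.6 kcal/mol in the median for that change, eight of ten between -0.8 kcal/mol and +1.2 kcal/mol: this step lies inside that span. Here the allowance outweighs the class's median move, +0.6 kcal/mol; the barrier at ωB97M-V/def2-TZVP of a next step computed alike is estimated by its barrier at M06-2X/def2-TZVP with the class's median added, give or take 1.4 kcal/mol: the sum lay that near in eight of ten or more of the steps counted. If nothing is added, this step's barrier at M06-2X/def2-TZVP is 0.7 kcal/mol off the one at ωB97M-V/def2-TZVP; the class's median added gives a sum of 60.2 kcal/mol, 0.1 kcal/mol away: within the allowance. This step is one of the 44 steps counted.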